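I start with what is drawn. The diene is `Cl/[CH:4]=[CH:8]\[CH:9]=[CH2:3]`. It carries a chlorine on C4, and its other end, C3, is a plain methylene. The partner is `O=C1CC[CH:2]=[C:7]1Br`, a five-membered ring ketone. Its double bond runs from C2 to C7. C7 holds the bromine and sits next to the carbonyl carbon. C2 holds only a hydrogen and a ring methylene.

Now the bonds. C3-C7 forms and C4-C2 forms. C9-C8 rises to a double bond. C3-C9, C8-C4 and C7-C2 each drop to a single bond. The reacting atoms form a ring of six atoms at the saddle point, in the exo shape. The product is `O=C1CC[C@@H]2[C@H](Cl)C=CC[C@]12Br`.

What would one guess from this alone? The forecaster reasoned that the carbonyl group next to C7 makes the ring alkene a willing partner. It thought that the two halogens at the bond-forming carbons would push the barrier up again, and that the chlorine would make the diene a weaker nucleophile. For the reaction energy, the forecaster expected the usual gain from trading two pi bonds for two sigma bonds. It reasoned that the fused skeleton, the quaternary carbon with bromine and the lost conjugation of the carbonyl group would take part of that gain back.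

I need a convention before any energy: what follows is electronic energy at ωB97M-V/def2-TZVP on geometries from B3LYP-D3(BJ)/def2-SVP in the gas phase wherever nothing else is named, with each barrier counted from the separated molecules. With that fixed, the calculation gives a barrier in electronic energy above the separated molecules at ωB97M-V/def2-TZVP//B3LYP-D3(BJ)/def2-SVP in the gas phase that comes to 28.9 kcal/mol. On the height of the saddle point, the blind forecast of 26.0 kcal/mol for the barrier in electronic energy above the separated molecules at ωB97M-V/def2-TZVP//B3LYP-D3(BJ)/def2-SVP in the gas phase came out 2.9 kcal/mol too low. The blind forecast of -31.0 kcal/mol for the reaction energy in electronic energy between the separate, relaxed molecules of the two sides at ωB97M-V/def2-TZVP//B3LYP-D3(BJ)/def2-SVP in the gas phase came out 11.8 kcal/mol too high.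

Next, the kind of energy. Going from electronic energy to electronic energy with zero-point energy at B3LYP-D3(BJ)/def2-SVP in the gas phase raises the barrier, counted from the separated molecules, by 1.7 kcal/mol. For the thermal step, going from electronic energy to enthalpy at B3LYP-D3(BJ)/def2-SVP in the gas phase moves the barrier, counted from the separated molecules, by 0.8 kcal/mol, which counts as about the same. The free energy of activation is the free energy of the saddle point minus that of the chosen starting state, thermal and entropic terms included. With these terms I arrive at a barrier in free energy (low modes after Grimme, 1 atm) above the separated molecules at ωB97M-V/def2-TZVP//B3LYP-D3(BJ)/def2-SVP in the gas phase that comes to 45.2 kcal/mol. Changing the standard state leaves me with a barrier in free energy (low modes after Grimme, 1 M) above the separated molecules at ωB97M-V/def2-TZVP//B3LYP-D3(BJ)/def2-SVP in the gas phase that comes to 43.3 kcal/mol.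

Finally, the starting point of the count. The two partners can form a complex, and from there I find a barrier in electronic energy above the complex of the two partners at ωB97M-V/def2-TZVP//B3LYP-D3(BJ)/def2-SVP in the gas phase that comes to 32.1 kcal/mol.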